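The bonds to be made and broken are read off the labelled reaction `CC[B:9](CC)[C@H:5]1[CH:2]=[CH:8][C:4](CC#N)=[CH:6]1>>CC[B:9](CC)[C@@H:2]1[CH:5]=[CH:6][C:4](CC#N)=[CH:8]1`. The step drawn here, read from left to right, is a [1,5]-sigmatropic shift of a boryl group around a cyclopentadiene ring. The two sides of this step are mirror images of one molecule, which a drawing without stereo marks does not show: the step is degenerate. B9-C2 forms and B9-C5 breaks, and the diethylboryl group passes from C5 to the neighbouring ring carbon C2. The reactant has a ring of five carbon atoms: C5, C2, C8, C4 and C6. C5 is its one saturated ring atom and bears a hydrogen and the boron atom B9. The boron atom has three carbon neighbours: C5 and the two ethyl groups. The ring double bonds are C2-C8 and C4-C6, joined through the single bond C8-C4. C4 bears a cyanomethyl group, a methylene unit ending in the cyano group, while C2, C8 and C6 each bear one hydrogen. C2-C8 drops to a single bond, C4-C6 drops to a single bond, C5-C6 rises to a double bond and C8-C4 rises to a double bond. In the product, C2 is the saturated ring atom, with B9 and a hydrogen on it, and C5 carries a hydrogen alone. Gas phase, electronic energies, barriers from the reactant at its lowest located minimum; the geometries come from B3LYP-D3(BJ)/def2-SVP. This step's barrier is 5.5 kcal/mol at B3LYP/def2-SVP and 4.7 kcal/mol at B3LYP-D3(BJ)/def2-SVP: it moves by -0.8 kcal/mol. Computed alike, 92 steps of its class show a median move of +0.1 kcal/mol; eight of ten moves range from -0.9 kcal/mol to +0.8 kcal/mol: this step lies inside that span. At +0.1 kcal/mol the class's median move adds little, so the allowance matters most; for a next step of this class computed alike, add the class's median to its barrier at B3LYP/def2-SVP and allow 1.0 kcal/mol either way for the barrier at B3LYP-D3(BJ)/def2-SVP: for eight of ten or more of the counted steps the allowance was enough. Before anything is added, this step's two barriers stand 0.8 kcal/mol apart; after the median is added the sum, 5.6 kcal/mol, stands 0.9 kcal/mol away, within the allowance; on this step the median added makes the miss larger, not smaller. This step does not belong to the 92 steps counted.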